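In `C[C@@H:1]([CH:8]=[CH2:9])[O:3][CH-:5][c:6]1ccccc1>>C/[CH:1]=[CH:8]\[CH2:9][C@@H:5]([O-:3])[c:6]1ccccc1` the bond C9-C5 has to form and the bond C1-O3 has to break. Read from the left, the reactant is an ether: O3 links C1, which carries a methyl group and the vinyl group of C8 and C9, to C5, which bears the formal negative charge and the phenyl ring at C6. On the right, O3 is an alkoxide oxygen with the formal negative charge, held by C5 alone, and C5 is bonded to the methylene carbon C9. The double bond has moved along the chain: C9-C8 drops to a single bond and C8-C1 rises to a double bond. The stereocentre drawn at C1 is gone on the right, and C5 is drawn as a new one. As drawn, from left to right, this step is a [2,3]-Wittig rearrangement.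

The saddle point and the minima on both sides were optimised at B3LYP-D3(BJ)/def2-SVP, and each further level is a single point on those geometries. How high is the barrier at the geometry's own level? What do the two single points give for it, and what do all three give for the step as a whole? Here the level is B3LYP-D3(BJ)/def2-SVP in the gas phase, energies are told in electronic energy and a barrier is measured from the reactant at its lowest located minimum, save where something else is named.

The geometry's own level yields a barrier that comes to 4.8 kcal/mol above the reactant at its lowest located minimum, in electronic energy at B3LYP-D3(BJ)/def2-SVP in the gas phase. The first single point comes out at a barrier that comes to 5.9 kcal/mol above the reactant at its lowest located minimum, in electronic energy at B3LYP/def2-SVP//B3LYP-D3(BJ)/def2-SVP in the gas phase. The second single point brings a barrier that comes to 9.2 kcal/mol above the reactant at its lowest located minimum, in electronic energy at M06-2X/6-311+G(d,p)//B3LYP-D3(BJ)/def2-SVP in the gas phase.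

Now the whole step, from the ether carbanion to the alkoxide. For the geometry's own level, the calculation has a reaction energy of -22.0 kcal/mol between the reactant and the product, each at its lowest located minimum, in electronic energy at B3LYP-D3(BJ)/def2-SVP in the gas phase. The first single point yields a reaction energy of -21.0 kcal/mol between the reactant and the product, each at its lowest located minimum, in electronic energy at B3LYP/def2-SVP//B3LYP-D3(BJ)/def2-SVP in the gas phase. The second single point brings a reaction energy of -22.7 kcal/mol between the reactant and the product, each at its lowest located minimum, in electronic energy at M06-2X/6-311+G(d,p)//B3LYP-D3(BJ)/def2-SVP in the gas phase.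

What remains is how far each barrier stands from that of the geometry's own level, taken in the same order. At B3LYP-D3(BJ)/def2-SVP, in electronic energy, the D3(BJ) dispersion term lowers the barrier, counted from the reactant at its lowest located minimum, by 1.1 kcal/mol. For the second single point, going from B3LYP-D3(BJ)/def2-SVP to M06-2X/6-311+G(d,p)//B3LYP-D3(BJ)/def2-SVP, in electronic energy in the gas phase, raises the barrier, counted from the reactant at its lowest located minimum, by 4.4 kcal/mol.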